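Start at the reactant end, with every bond as drawn on the left of `C[C:3](C)([C:4]#[CH:8])[O:6][S@:1](=O)C1CCC1>>C[C:3](C)=[C:4]=[CH:8][S:1](=O)(C1CCC1)=[O:6]`. The step drawn here, read from left to right, is a [2,3] rearrangement of a propargyl sulfinate to an allenyl sulfone.

Reading the left side: C3 carries two methyl groups, the oxygen O6 and the alkyne carbon C4. C4 is triple-bonded to C8, the terminal carbon, which bears one hydrogen. O6 links C3 to the sulfur S1. S1 also holds a second oxygen, doubly bonded, and a four-membered carbon ring.

Reading the right side: C3, C4 and C8 make up the allene chain, C3 still with its two methyl groups and C8 still with its hydrogen. S1 now sits on C8 and keeps the carbon ring. Both oxygens are doubly bonded to S1, and O6 has no link to C3 anymore.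

So C8-S1 forms and C3-O6 breaks. C4-C3 rises to a double bond, and O6-S1 rises to a double bond. C8-C4 is triple on the left and double on the right. The chain C3, C4, C8 and the link through O6 to S1 are already in place on the left, so closing the gap between C8 and S1 gives the ring of the reacting atoms: C3, C4, C8, S1 and O6, five atoms at the transition state.

Conventions for these notes: the setting, unless another is named: electronic energy, B3LYP-D3(BJ)/def2-SVP, the gas phase, with a barrier measured from the minimum at the reactant end of the path. The bond orders are of Wiberg's kind, in the IAO basis and the charges are IAO charges.

How far apart do C8 and S1 stand, and how long is C3-O6? Look at these two atom pairs: the point at 4% of the stretch of the path in which the bonds change has an electronic energy at B3LYP-D3(BJ)/def2-SVP in the gas phase of 18.0 kcal/mol above the minimum at the reactant end of the path, with 2.64 Å for C8-S1 (bond order 0.06), 1.50 Å for C3-O6 (0.85).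

Where does the transition state lie? The transition state lies at 39% of the stretch of the path in which the bonds change.

How high is that saddle point? For it the calculation finds a barrier that comes to 30.2 kcal/mol above the minimum at the reactant end of the path, in electronic energy at B3LYP-D3(BJ)/def2-SVP in the gas phase. Beside it stands a barrier that comes to 31.0 kcal/mol above the minimum at the reactant end of the path, in electronic energy at ωB97M-V/def2-TZVP//B3LYP-D3(BJ)/def2-SVP in the gas phase.

How far have the bond changes come at the saddle point? Judged by how far the bond changes have come at the transition state, 45% on average (under 40% early, over 60% late), the transition state is central; the per cent of the stretch says where it lies on the way, which is another measure. Along the path the bonds change in one stage.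

Now C8-S1 and C3-O6 once more, on the far side of the saddle point: the point at 75% of the stretch of the path in which the bonds change has an electronic energy at B3LYP-D3(BJ)/def2-SVP in the gas phase of 21.1 kcal/mol above the minimum at the reactant end of the path, with 2.06 Å for C8-S1 (bond order 0.57), 2.26 Å for C3-O6 (0.12). From the point at 75% of that stretch the energy has 23.1 kcal/mol yet to fall to the minimum at the product end of the path. The calculation gives a -2.0 kcal/mol reaction energy between the minima at the two ends of the path, in electronic energy at B3LYP-D3(BJ)/def2-SVP in the gas phase. Oxidised sulfur needs a larger basis than def2-SVP. This step's reaction energy is better taken from ωB97M-V/def2-TZVP, which on the same geometries gives -13.5 kcal/mol.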